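The forecaster saw only the drawn structures, the bonds marked as changing, the method and the question put; the forecaster saw no energy, no length and no frequency of the calculation. The reactant is `CC(=O)C(C)=C(N)N`, written with its labels as `C[C:5](=[O:8])[C:3](C)=[C:4](N)N`. In it a carbonyl group, C5 with O8, is joined through C3 to C4, and C4 bears two amino groups. C5 and C3 each bear a methyl group. The product is `C[C:5]1=[C:3](C)[C:4](N)(N)[O:8]1`, a ring of four atoms as drawn, made of O8, C5, C3 and C4. One bond is made in the step, and nothing is cleaved. C4-O8 forms. C4-C3 drops to a single bond, C5-C3 rises to a double bond, and C5-O8 drops to a single bond.

The forecaster reasoned that the open chain would be stabilised by conjugation running from the two amino groups through to the carbonyl group. It reasoned that ring closure would give up this delocalisation, and that a small oxygen ring should be costly in itself. The forecaster concluded that the step should run strongly uphill. Against this the forecaster pictured C4 with positive character from its two nitrogen neighbours and O8 with negative character, so that the closure would look like an oxygen nucleophile adding to a cationic carbon. That assistance was expected to take something off the climb. The barrier was guessed by weighing the two influences against each other. Because the step was thought to be uphill, the forecaster inferred that the saddle point should lie toward the ring, and that the new carbon-oxygen contact should already be rather short there while still longer than in the finished ring.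

The optimised saddle point is a ring of four reacting atoms with a single imaginary frequency of 263i cm-1. Its geometry has C4-O8 at 1.85 Å at the transition state, and the closed ring has C4-O8 at 1.61 Å at the product end of the path. On this distance, the blind forecast of 1.85 Å for C4-O8 at the transition state was exactly right, which counts as a hit.

The next question is how the electrons are shared out at that geometry. A note on the quantities comes with it: the bond orders are of Wiberg's kind, in the IAO basis and the charges are IAO charges, at B3LYP-D3(BJ)/def2-SVP. The new contact shows a C4-O8 bond order of 0.47 at the transition state, and the former carbonyl bond shows a C5-O8 bond order of 1.18. Along the carbon chain the analysis finds a C4-C3 bond order of 0.96 and a C5-C3 bond order of 1.62. The charges of the two atoms that join can be followed along the path. The open chain has C4 with a charge of 0.28 e at the reactant end of the path and O8 with a charge of -0.50 e. The saddle point has C4 with a charge of 0.39 e at the transition state and O8 with a charge of -0.55 e. As for the course of the changes, along the path the bonds change in one stage. Counted on the new bond, C4-O8 has made 66% of its change in bond order at the transition state. The blind forecast that the transition state would be late holds: the saddle point is late.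

There remain the energies, and their convention is stated once: unless something else is named, an energy here is an electronic energy at ωB97M-V/def2-TZVP on geometries from B3LYP-D3(BJ)/def2-SVP in the gas phase, and a barrier is counted from the minimum at the reactant end of the path. Between open chain and ring the calculation finds a reaction energy in electronic energy between the minima at the two ends of the path at ωB97M-V/def2-TZVP//B3LYP-D3(BJ)/def2-SVP in the gas phase that comes to 31.2 kcal/mol. The passage over the saddle point requires a barrier of 34.1 kcal/mol in electronic energy above the minimum at the reactant end of the path at ωB97M-V/def2-TZVP//B3LYP-D3(BJ)/def2-SVP in the gas phase. For this height, the blind forecast of 34.0 kcal/mol for the barrier in electronic energy above the minimum at the reactant end of the path at ωB97M-V/def2-TZVP//B3LYP-D3(BJ)/def2-SVP in the gas phase was 0.1 kcal/mol too low, which counts as a hit.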